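Start with what hangs on the sulfur in `CCC[CH-:3][S+:7](CC)[CH2:5][CH3:1]>>CCC[CH2:3][S:7]CC.[CH2:5]=[CH2:1]`. S7 carries the formal plus charge and three carbon groups. One is the ylide carbon C3, which has the formal minus charge and a propyl chain. One is an ethyl group that plays no part in the drawn change. The third is another ethyl group, bound through C5, and its methyl end C1 holds H1.

As drawn, H1 passes from C1 to C3: H1-C3 forms and H1-C1 breaks. C5-S7 breaks in the same step, and C1-C5 rises to a double bond. S7 ends up neutral, still bound to C3 and the untouched ethyl group. The step drawn here, read from left to right, is an alpha',beta elimination of a free sulfonium ylide over five centres, the ylide carbon taking the beta hydrogen, giving an alkene and a sulfide.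

The saddle point and the minima on both sides were optimised at B3LYP-D3(BJ)/def2-SVP in the gas phase, and every other level here is a single point on those structures. How high is the barrier for this hydrogen transfer? How much energy separates the two sides? How far do those numbers differ from level to level?

Unless the sentence names something else, read every energy as electronic energy at B3LYP-D3(BJ)/def2-SVP in the gas phase and every barrier as measured from the reactant at its lowest located minimum. The ylide faces an 11.2 kcal/mol barrier in electronic energy above the reactant at its lowest located minimum at B3LYP-D3(BJ)/def2-SVP in the gas phase. For the whole step, the calculation gives a reaction energy of -27.9 kcal/mol in electronic energy between the separate, relaxed molecules of the two sides at B3LYP-D3(BJ)/def2-SVP in the gas phase.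

Now the single points, one family of levels at a time. The opening single point puts before the ylide an 11.8 kcal/mol barrier in electronic energy above the reactant at its lowest located minimum at B3LYP/6-31G(d)//B3LYP-D3(BJ)/def2-SVP in the gas phase. The whole step comes to a reaction energy of -34.0 kcal/mol in electronic energy between the separate, relaxed molecules of the two sides at B3LYP/6-31G(d)//B3LYP-D3(BJ)/def2-SVP in the gas phase. From B3LYP-D3(BJ)/def2-SVP to B3LYP/6-31G(d)//B3LYP-D3(BJ)/def2-SVP the barrier, counted from the reactant at its lowest located minimum, moves by 0.6 kcal/mol: the two values count as about the same; both barriers are in electronic energy in the gas phase.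

The next single point has a 12.3 kcal/mol barrier in electronic energy above the reactant at its lowest located minimum at B3LYP-D3(BJ)/6-31G(d)//B3LYP-D3(BJ)/def2-SVP in the gas phase. Its figure for the whole step is a reaction energy of -29.0 kcal/mol in electronic energy between the separate, relaxed molecules of the two sides at B3LYP-D3(BJ)/6-31G(d)//B3LYP-D3(BJ)/def2-SVP in the gas phase. From B3LYP-D3(BJ)/def2-SVP to B3LYP-D3(BJ)/6-31G(d)//B3LYP-D3(BJ)/def2-SVP the barrier, counted from the reactant at its lowest located minimum, rises by 1.1 kcal/mol; both barriers are in electronic energy in the gas phase.

A new family opens with a 16.1 kcal/mol barrier in electronic energy above the reactant at its lowest located minimum at M06-2X/6-31G(d)//B3LYP-D3(BJ)/def2-SVP in the gas phase. Beside it stands a reaction energy of -30.2 kcal/mol in electronic energy between the separate, relaxed molecules of the two sides at M06-2X/6-31G(d)//B3LYP-D3(BJ)/def2-SVP in the gas phase. From B3LYP-D3(BJ)/def2-SVP to M06-2X/6-31G(d)//B3LYP-D3(BJ)/def2-SVP the barrier, counted from the reactant at its lowest located minimum, rises by 4.9 kcal/mol; both barriers are in electronic energy in the gas phase.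

Its partner in that family shows a 16.3 kcal/mol barrier in electronic energy above the reactant at its lowest located minimum at M06-2X/6-311+G(d,p)//B3LYP-D3(BJ)/def2-SVP in the gas phase. For the whole step there is a reaction energy of -30.8 kcal/mol in electronic energy between the separate, relaxed molecules of the two sides at M06-2X/6-311+G(d,p)//B3LYP-D3(BJ)/def2-SVP in the gas phase. From B3LYP-D3(BJ)/def2-SVP to M06-2X/6-311+G(d,p)//B3LYP-D3(BJ)/def2-SVP the barrier, counted from the reactant at its lowest located minimum, rises by 5.1 kcal/mol; both barriers are in electronic energy in the gas phase.

The remaining single point shows a 16.9 kcal/mol barrier in electronic energy above the reactant at its lowest located minimum at ωB97X-D/6-311+G(d,p)//B3LYP-D3(BJ)/def2-SVP in the gas phase. The two sides are then separated by a reaction energy of -30.6 kcal/mol in electronic energy between the separate, relaxed molecules of the two sides at ωB97X-D/6-311+G(d,p)//B3LYP-D3(BJ)/def2-SVP in the gas phase. From B3LYP-D3(BJ)/def2-SVP to ωB97X-D/6-311+G(d,p)//B3LYP-D3(BJ)/def2-SVP the barrier, counted from the reactant at its lowest located minimum, rises by 5.7 kcal/mol; both barriers are in electronic energy in the gas phase.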